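Two bonds have to be made in the reaction `C/[N:3]=[N+:1](\C)[N-:7]c1cccc(F)c1.FC(F)(F)[C:4]#[CH:2]>>C[N:3]1[N:1](C)[N:7](c2cccc(F)c2)[CH:2]=[C:4]1C(F)(F)F`: N3-C4 and N7-C2. As drawn, from left to right, this step is a 1,3-dipolar cycloaddition of an azimine to an alkyne. The other changes that the drawings show fall on bonds that stay in place. N3-N1, a double bond in the azimine as drawn, drops to a single bond. C4-C2, a triple bond in the alkyne as drawn, stands as a double bond in the product as drawn.

The structures settle a good deal of the rest. The azimine is a chain of three nitrogens, running N3, N1, N7. N3 and N1 each carry a methyl group, and N7 carries a fluorinated phenyl ring. The formal charges are plus on N1 and minus on N7. The alkyne has its trifluoromethyl group on C4 and its hydrogen on C2. N3 binds C4 and N7 binds C2, so a ring of five atoms closes, made up of N3, N1, N7, C2 and C4. In that ring the three nitrogens stand in a row, each keeping its substituent, and the formal charges of the azimine are gone from the drawing.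

Each new bond joins one end of the chain to one carbon of the alkyne, and neither the two ends nor the two carbons are alike. A drawing gives connectivity and formal charge for the two ends of the reaction, and it stops there. Three questions remain open. Where along the path does the transition state lie? How high is the barrier? Do N3-C4 and N7-C2 change together, or one after the other?

For the account below, what follows is electronic energy at B3LYP-D3(BJ)/def2-SVP in the gas phase wherever nothing else is named, with each barrier counted from the complex of the two partners. By bond order is meant the Wiberg bond order in the IAO basis.

The place to look is the pair of gaps between the chain ends and the alkyne carbons, along with the energy that goes with them. At the point taken on the ascent, the eye goes to exactly these two distances: 26% into the stretch of the path in which the bonds change, the electronic energy at B3LYP-D3(BJ)/def2-SVP in the gas phase stands at 13.0 kcal/mol above the complex of the two partners; N3-C4 is 2.32 Å long (bond order 0.17), N7-C2 is 2.37 Å long (0.15).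

The next thing to locate is the saddle point itself. The transition state lies at 44% of the stretch of the path in which the bonds change. Judged by how far the bond changes have come, the transition state is early. The saddle point carries a 15.8 kcal/mol barrier in electronic energy above the complex of the two partners at B3LYP-D3(BJ)/def2-SVP in the gas phase. Beside it stands a 16.9 kcal/mol barrier in electronic energy above the complex of the two partners at ωB97M-V/def2-TZVP//B3LYP-D3(BJ)/def2-SVP in the gas phase.

The question of sequence comes next, and it concerns the two new bonds alone. In the calculation, along the path N3-C4 and N7-C2 change together. N3-C4 reaches half of its change at 57% of the stretch of the path in which the bonds change, and N7-C2 reaches half of its change at 57% of that stretch.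

Past the saddle point, attention returns to the same two gaps between the chain ends and the alkyne carbons. 97% into the stretch of the path in which the bonds change, the electronic energy at B3LYP-D3(BJ)/def2-SVP in the gas phase stands at 31.1 kcal/mol below the complex of the two partners; N3-C4 is 1.48 Å long (bond order 1.04), N7-C2 is 1.51 Å long (0.97). At 97% of that stretch the path is not yet at its end: the energy there lies 16.4 kcal/mol above the minimum at the product end of the path. The step has a reaction energy in electronic energy between the minima at the two ends of the path at B3LYP-D3(BJ)/def2-SVP in the gas phase that comes to -47.5 kcal/mol.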